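The exam question asks us to follow the step `CC(=O)[C:2]#[N+:7][N-:3]C.C[C:8]#[C:6]C(F)F>>CC(=O)[c:2]1[n:7][n:3](C)[c:8](C)[c:6]1C(F)F` along its path, from the two reactants at the left to the ring at the right, and to say where its transition state lies and how high its barrier is.

The ring in which the bonds change has five atoms: C2, N7 and N3 come from `CC(=O)[C:2]#[N+:7][N-:3]C`, and C8 and C6 come from `C[C:8]#[C:6]C(F)F`. The three atoms C2, N7 and N3 make an open chain with N7 in the middle. N7 bears a formal positive charge, N3 bears a formal negative charge, and C2-N7 is drawn as a triple bond. N3 carries a methyl group, and C2 carries a carbonyl group whose carbon also holds a methyl group. In the alkyne, C6-C8 is drawn as a triple bond; C8 carries a methyl group and C6 a difluoromethyl group. The step drawn here, read from left to right, is a 1,3-dipolar cycloaddition of a nitrile imine to an alkyne.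

Two bonds form, C2-C6 and N3-C8, and they join the two ends of the chain to the two ends of the alkyne. As drawn at the right, C2 keeps its carbonyl group, N3 and C8 keep their methyl groups, C6 keeps its difluoromethyl group, and N7 is the one ring atom that carries no group. N7-N3, C2-N7 and C6-C8 stand in the drawn ring as ring bonds. The two new bonds are the ones to watch along the path, by their lengths and their bond orders. By bond order is meant the Wiberg bond order in the IAO basis. What follows is electronic energy at B3LYP-D3(BJ)/def2-SVP in the gas phase, with each barrier counted from the complex of the two partners, wherever nothing else is named.

Look at the gap between C2 and C6 and the gap between N3 and C8. 2% into the stretch of the path in which the bonds change, the electronic energy at B3LYP-D3(BJ)/def2-SVP in the gas phase stands at 10.1 kcal/mol above the complex of the two partners; C2-C6 is 2.57 Å long (bond order 0.07), N3-C8 is 2.66 Å long (0.06).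

Where does the transition state lie on this path? The transition state lies at 19% of the stretch of the path in which the bonds change. How far have the two forming bonds come at that transition state? The two forming bonds have made 14% of their change in bond order at the transition state, on average: by that measure (under 40% early, over 60% late) it is early; where it lies on the way, in per cent of the stretch, is another measure. How high is the barrier? The calculation gives a barrier of 12.1 kcal/mol in electronic energy above the complex of the two partners at B3LYP-D3(BJ)/def2-SVP in the gas phase. Beside it stands a barrier of 13.3 kcal/mol in electronic energy above the complex of the two partners at ωB97M-V/def2-TZVP//B3LYP-D3(BJ)/def2-SVP in the gas phase. The path runs in one stage.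

Now look again at C2 and C6, and at N3 and C8, the atoms of the two new bonds. 76% into the stretch of the path in which the bonds change, the electronic energy at B3LYP-D3(BJ)/def2-SVP in the gas phase stands at 42.9 kcal/mol below the complex of the two partners; C2-C6 is 1.55 Å long (bond order 1.06), N3-C8 is 1.83 Å long (0.86). At 76% of that stretch the path is not yet at its end: the energy there lies 64.2 kcal/mol above the minimum at the product end of the path. The step has a reaction energy that comes to -107.1 kcal/mol in electronic energy between the minima at the two ends of the path at B3LYP-D3(BJ)/def2-SVP in the gas phase.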